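The bonds that have to be made and broken are read from the labelled reaction `C1C[N+:4]([O-:9])=[CH:3]C1.C[N:1]=[CH2:6]>>C[N:1]1[O:9][N:4]2CCC[C@H:3]2[CH2:6]1`. As drawn, from left to right, this step is a 1,3-dipolar cycloaddition of a nitrone to an imine. This way round is one of two ways in which these two partners could add; calculation alone does not settle which way such partners take in an experiment. Two bonds form, C3-C6 and O9-N1. No bond breaks as drawn: C3-N4 drops to a single bond, and C6-N1 drops to a single bond. The nitrone `[O-:9][N+:4]1=[CH:3]CCC1` is a five-membered ring in which N4 carries a formal positive charge and O9, bonded to it, a formal negative charge; C3 is a ring carbon with one hydrogen. The imine `[CH2:6]=[N:1]C` has a methylene end, C6, and a methyl group on N1. In the product `C[N:1]1[CH2:6][C@@H:3]2CCC[N:4]2[O:9]1` the formal charges are gone, and N1, O9, N4, C3 and C6 make up a second five-membered ring, fused to the first through C3-N4. C3 is a stereocentre. The geometries are those optimised in the gas phase, and a solvent model enters by single-point energies on them; barriers are heights above the separated molecules; the level is B3LYP-D3(BJ)/def2-SVP throughout, and the kind of energy is electronic. The path computed for this step runs through the endo saddle point, though the exo one is lower in energy. In the gas phase this step's barrier is 18.8 kcal/mol; in a conductor-like polarizable continuum model of toluene it is 19.3 kcal/mol, a shift of +0.5 kcal/mol with the change of medium. Taking the 63 counted steps of the class together, the same change of medium shifts the barrier by +1.9 kcal/mol in the median, and by +1.2 kcal/mol to +2.5 kcal/mol in eight of ten; this step does not belong to those counted and lies below that span; most steps with a note of their own were left out of such counts, and so was this one. Should a further step of the class come up, the barrier in the conductor-like model of toluene is estimated as the one in the gas phase plus 1.9 kcal/mol; the margin on that is 0.7 kcal/mol, the farthest that the span runs from its median; the margin speaks of the shift alone and leaves open whether the continuum model is right. For the step at hand, 18.8 kcal/mol plus 1.9 kcal/mol gives 20.7 kcal/mol; in the conductor-like model of toluene the calculation finds 19.3 kcal/mol, and that leaves 1.4 kcal/mol, outside the margin; the barrier in the gas phase, left as it is, lies 0.5 kcal/mol from the value computed in the conductor-like model of toluene: nearer than the rule's estimate.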